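The starting molecule is a four-membered ring of three carbons and one nitrogen, an azetidine whose carbon opposite the amine nitrogen carries an oxime group. Each of the two ring methylene groups next to the nitrogen gives up one hydrogen, and the two hydrogens leave as dihydrogen: `ON=C1[CH2:5][NH:8][CH2:1]1>>[H][H].O[N-]C1=[CH:5][NH:8][CH+:1]1`. C1-H1 breaks, C5-H5 breaks, and H5-H1 forms. For the far side of the step, where the path ends, the product molecules lie side by side in one complex.

In e, and in the order reactant end of the path, transition state, product end, the named atoms bear these IAO charges, at B3LYP-D3(BJ)/def2-SVP: C1 -0.16, -0.19, -0.28; H1 0.13, -0.03, 0.01; H5 0.12, -0.03, -0.03; C5 -0.14, -0.16, -0.19; N8 -0.42, -0.19, -0.12.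

H1 and H5 are the two hydrogens that leave, one from each methylene carbon flanking the ring nitrogen, and among the named atoms H1 and H5 have become more negative on the way to the transition state, by 0.16 e and 0.15 e, more than any other. N8 is the ring amine nitrogen, bonded to both of these carbons and bearing a hydrogen of its own, and on the way to the transition state N8 has become more positive by 0.23 e: the largest such shift among the named atoms. By the transition state the larger part of the shift in charge on the named atoms has taken place.

The Wiberg bond orders (IAO basis, at B3LYP-D3(BJ)/def2-SVP) of the bonds that change, again at the reactant end of the path, the transition state and the product end: H5-H1 0.00, 0.60, 0.97; C1-H1 0.93, 0.30, 0.02; C5-H5 0.93, 0.31, 0.01; C5-N8 (drawn single on both sides) 1.01, 1.25, 1.36. Besides these, in the drawing the oxime C=N drops to a single bond and the bond from C5 to the oxime carbon becomes double.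

The two carbon-hydrogen bonds sit on opposite sides of the ring nitrogen, and the new bond joins their hydrogens across it; in the computed step none of the bonds that form or break is clearly ahead at the transition state: each has gone through 62% to 69% of its change in bond order. The synchronicity at the transition state is 0.97: it is counted only over the bonds that form or break (H5-H1, C1-H1 and C5-H5), not over those that only change their order, and 1 would mean that all of them have gone through the same share of their change in bond order.

For the expulsion of dihydrogen from the two ring methylene groups the calculation gives a barrier in electronic energy above the minimum at the reactant end of the path at ωB97M-V/def2-TZVP//B3LYP-D3(BJ)/def2-SVP in the gas phase that comes to 88.4 kcal/mol.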